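`CC(C)(C)[N:6]=[N+:3]=[N-:2].C/[CH:4]=[CH:8]/[N+](=O)[O-]`

Two bonds have to be made, N6-C4 and N2-C8, in `CC(C)(C)[N:6]=[N+:3]=[N-:2].C/[CH:4]=[CH:8]/[N+](=O)[O-]>>CC(C)(C)[N:6]1[N:3]=[N:2][C@H:8]([N+](=O)[O-])[C@H:4]1C`. Nothing drawn breaks outright: C4-C8 drops to a single bond, and N6-N3 drops to a single bond. In the azide, N6 bears the tert-butyl group, N3 carries the formal plus charge and N2 the formal minus. On the alkene, C4 bears the methyl group and C8 the nitro group. The product ring holds five atoms: N6, N3, N2, C8 and C4.

As drawn, from left to right, this step is a 1,3-dipolar cycloaddition of an azide to an alkene.

Open points for later me: how high is the saddle point between these two ends, and what happens to that number as I change the kind of energy I quote? Which number belongs to which kind?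

Unless something else is named, an energy here is an electronic energy at ωB97M-V/def2-TZVP on geometries from B3LYP-D3(BJ)/def2-SVP in the gas phase and a barrier is counted from the separated molecules. For this saddle point the calculation gives a 15.1 kcal/mol barrier in electronic energy above the separated molecules at ωB97M-V/def2-TZVP//B3LYP-D3(BJ)/def2-SVP in the gas phase.

Zero-point energy is the vibrational energy that a molecule keeps even in its lowest vibrational state. With that term included, the saddle point carries a 16.4 kcal/mol barrier in electronic energy with zero-point energy above the separated molecules at ωB97M-V/def2-TZVP//B3LYP-D3(BJ)/def2-SVP in the gas phase. Going from electronic energy to electronic energy with zero-point energy at B3LYP-D3(BJ)/def2-SVP in the gas phase raises the barrier, counted from the separated molecules, by 1.3 kcal/mol.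

On to enthalpy, where I note a 15.7 kcal/mol barrier in enthalpy above the separated molecules at ωB97M-V/def2-TZVP//B3LYP-D3(BJ)/def2-SVP in the gas phase. Going from electronic energy to enthalpy at B3LYP-D3(BJ)/def2-SVP in the gas phase moves the barrier, counted from the separated molecules, by 0.6 kcal/mol: the two values count as about the same.

Free energy comes next, and the calculation has a 29.9 kcal/mol barrier in free energy (harmonic, 1 atm) above the separated molecules at ωB97M-V/def2-TZVP//B3LYP-D3(BJ)/def2-SVP in the gas phase. Going from electronic energy to free energy (harmonic, 1 atm) at B3LYP-D3(BJ)/def2-SVP in the gas phase raises the barrier, counted from the separated molecules, by 14.8 kcal/mol.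

Now the treatment of low modes: at that standard state the entry is a 30.4 kcal/mol barrier in free energy (low modes after Grimme, 1 atm) above the separated molecules at ωB97M-V/def2-TZVP//B3LYP-D3(BJ)/def2-SVP in the gas phase. Going from electronic energy to free energy (low modes after Grimme, 1 atm) at B3LYP-D3(BJ)/def2-SVP in the gas phase raises the barrier, counted from the separated molecules, by 15.3 kcal/mol.

Last the standard state, with the harmonic treatment back in place: my note here is a 28.0 kcal/mol barrier in free energy (harmonic, 1 M) above the separated molecules at ωB97M-V/def2-TZVP//B3LYP-D3(BJ)/def2-SVP in the gas phase. Going from electronic energy to free energy (harmonic, 1 M) at B3LYP-D3(BJ)/def2-SVP in the gas phase raises the barrier, counted from the separated molecules, by 12.9 kcal/mol. The same switch of standard state on the other treatment of low modes brings a 28.5 kcal/mol barrier in free energy (low modes after Grimme, 1 M) above the separated molecules at ωB97M-V/def2-TZVP//B3LYP-D3(BJ)/def2-SVP in the gas phase. Going from electronic energy to free energy (low modes after Grimme, 1 M) at B3LYP-D3(BJ)/def2-SVP in the gas phase raises the barrier, counted from the separated molecules, by 13.4 kcal/mol.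

All of these belong to one and the same saddle point. Where does the step lead?

The step shows a reaction energy that comes to -21.9 kcal/mol in electronic energy between the minima at the two ends of the path at ωB97M-V/def2-TZVP//B3LYP-D3(BJ)/def2-SVP in the gas phase.

It also shows a reaction energy that comes to -16.4 kcal/mol in electronic energy between the minima at the two ends of the path at B3LYP-D3(BJ)/def2-SVP in the gas phase.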